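Look at the two structures with me. The forecaster reasoned that this is a hydrogen shift along a single edge of a five-membered ring. You can read the same off the drawing yourself: the reactant is `OCc1n[nH][cH:4][n:9]1` and the product is `OCc1n[nH][c-:4][nH+:9]1`. C4 and N9 are neighbours in the ring. The C4-H4 bond breaks. The N9-H4 bond forms. In the product as drawn, C4 bears a formal negative charge and N9 a formal positive one. The three reacting atoms form a ring of three at the transition state.

What did the forecaster make of that small ring? The forecaster pictured a hydrogen held properly by neither atom, at an angle that would be very acute. It reasoned that the ring's electrons would be disturbed while the bond at carbon was being turned into a lone pair. The forecaster thought that no second molecule could hand the proton over, so the barrier should be very high. And the look of the transition state? The forecaster held that the product would lie well above the reactant, so the transition state should be late. From that it expected a strongly stretched bond from hydrogen to carbon, and it expected the new bond to nitrogen to be the shorter of the two.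

Now set the pictures side by side. The calculation gives C4-H4 at 1.08 Å in the reactant as the data set optimised it. At the saddle point it gives N9-H4 at 1.26 Å and C4-H4 at 1.28 Å at the transition state. On the other side it gives N9-H4 at 1.00 Å in the product as the data set optimised it.

How far has each bond come at the saddle point? You need a definition for that: the charges are IAO charges and the bond orders are of Wiberg's kind, in the IAO basis, at B3LYP-D3(BJ)/def2-SVP on the data set's geometries. The calculation then gives a C4-H4 bond order of 0.48 at the transition state and an N9-H4 bond order of 0.39. In shares of the whole change, C4-H4 stands at 49% of its change in bond order, and N9-H4 stands at 43% of its change in bond order. For the pair, the two forming and breaking bonds have made 46% of their change in bond order on average.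

What about the charges? For the hydrogen the calculation gives H4 with a charge of 0.16 e in the reactant as the data set optimised it and H4 with a charge of 0.30 e at the transition state. For the carbon it gives C4 with a charge of 0.06 e in the reactant as the data set optimised it and C4 with a charge of -0.15 e at the transition state. For the nitrogen it gives N9 with a charge of -0.34 e in the reactant as the data set optimised it and N9 with a charge of -0.33 e at the transition state.

Now the energies, and you need the convention for them: barriers are counted from the reactant as the data set optimised it; unless something else is named they are given in electronic energy, in the gas phase, at ωB97X-D3/def2-TZVP. The energies at ωB97X-D3/def2-TZVP are those of the data set of Grambow, Pattanaik and Green; the set checked that the motion of the imaginary mode fits the bonds that change and reports no path followed down from the saddle point; bond orders, charges and any energy named at B3LYP-D3(BJ)/def2-SVP are ours, on the data set's geometries. How high is the climb? The calculation gives a barrier of 75.3 kcal/mol in electronic energy at ωB97X-D3/def2-TZVP in the gas phase (above the reactant as the data set optimised it). Between the two sides it gives a reaction energy of 25.8 kcal/mol in electronic energy at ωB97X-D3/def2-TZVP in the gas phase (between the two sides as the data set optimised them). For the way back it gives a 49.5 kcal/mol reverse barrier in electronic energy at ωB97X-D3/def2-TZVP in the gas phase (above the product as the data set optimised it).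

That leaves the verdicts, one guess at a time. On the height: the blind forecast of 76.0 kcal/mol for the barrier in electronic energy at ωB97X-D3/def2-TZVP in the gas phase (above the reactant as the data set optimised it) came out 0.7 kcal/mol too high, which counts as a hit. On the bond that forms: the blind forecast of 1.28 Å for N9-H4 at the transition state came out 0.02 Å too long, which counts as a hit. On the bond that breaks: the forecast of 1.38 Å for C4-H4 came out 0.10 Å too long, which counts as a hit. On the look of the saddle point: the blind forecast that the transition state would be late does not hold: the transition state is central.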